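The forecaster thought at once of the two hydrogens that have to travel in `COC[CH2:8][OH:1].C1CC[C:5](=[O:3])C1>>COC[CH:8]=[O:1].C1CC[CH:5]([OH:3])C1`: H1 from O1 over to O3, and H8 from C8 over to C5. As drawn, from left to right, this step is an uncatalysed transfer of two hydrogens from an alcohol to a carbonyl group. Partner A is `COC[CH2:8][OH:1]`, which bears O1, H1, H8 and C8, and partner B is `[O:3]=[C:5]1CCCC1`, which bears O3 and C5. Reading partner A along its chain, a methoxy group sits on a methylene carbon, and that carbon is joined to C8, which carries O1. In partner B, C5 is part of a five-membered ring and is doubly bonded to O3. The bonds H8-C8 and O1-H1 break, while H8-C5 and H1-O3 form. C8-O1 rises to a double bond and C5-O3 drops to a single bond.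

The forecaster reasoned that nothing present could polarise the carbonyl group or loosen the hydroxyl group, with no metal, acid or base on hand. It reasoned that both hydrogens would have to move while one carbon-oxygen double bond was being built and the other taken apart. H8 would have to bridge two carbons that would need to come close, and the forecaster thought the partial charges would be poorly stabilised. The methoxymethyl group on C8 should mildly disfavour positive character at that carbon as H8 leaves. The forecaster expected the ketone of partner B to accept a hydride readily. It judged that these factors would settle the height of the barrier.

The forecaster also reasoned that a ketone and a primary alcohol turning into an aldehyde and a secondary alcohol should be close to even in energy. It concluded that the transition state should sit roughly midway, with H1 and H8 each shared between the atom it leaves and the atom it joins. Its distances for the forming H1-O3 and the breaking H8-C8 were expected to come from that same image.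

Now to the molecule itself. The saddle point linking the two sides has a single imaginary frequency of 1369i cm-1. Take the carbon that gives up its hydrogen: the calculation has H8-C8 at 1.11 Å at the reactant end of the path and H8-C8 at 1.31 Å at the transition state. The forecast of 1.35 Å for H8-C8 is 0.04 Å longer than the calculated value and counts as a hit. Over on the oxygen of partner B, the path shows H1-O3 at 0.97 Å at the product end of the path and H1-O3 at 1.15 Å at the transition state. The forecast of 1.25 Å for H1-O3 is 0.10 Å longer than the calculated value and counts as a hit. The other two bonds in the saddle-point geometry stand as H8-C5 at 1.34 Å and O1-H1 at 1.25 Å. Turning to the motion across the barrier, O1-H1 makes up 34% of the stretching of the four forming and breaking bonds in the imaginary mode, and H1-O3 makes up 29% of the stretching of the four forming and breaking bonds in the imaginary mode. On the carbon side of that motion, H8-C5 makes up 20% of the stretching of the four forming and breaking bonds in the imaginary mode, and H8-C8 makes up 17% of the stretching of the four forming and breaking bonds in the imaginary mode.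

What does it take to reach this geometry? What follows is electronic energy at B3LYP-D3(BJ)/def2-SVP in the gas phase wherever nothing else is named, with each barrier counted from the complex of the two partners. Pulling each partner into its saddle-point shape has a price, and the electronic distortion energy of partner A at B3LYP-D3(BJ)/def2-SVP in the gas phase, 56.8 kcal/mol, is larger than that of partner B, 17.7 kcal/mol. Against that price stands an electronic interaction energy of -50.9 kcal/mol between the two distorted partners at the transition state at B3LYP-D3(BJ)/def2-SVP in the gas phase. Looking at the frontier orbitals, the gap from the HOMO of partner A to the LUMO of partner B at B3LYP-D3(BJ)/def2-SVP, 6.6 eV, is smaller than the gap from the HOMO of partner B to the LUMO of partner A at B3LYP-D3(BJ)/def2-SVP, 7.9 eV. The step as a whole carries a reaction energy of 9.7 kcal/mol in electronic energy between the minima at the two ends of the path at B3LYP-D3(BJ)/def2-SVP in the gas phase. At this level and between these minima, the step is more uphill than the forecaster's guess of close to even in energy.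

Now the height of the climb. On the same geometries the calculation offers a barrier of 36.2 kcal/mol in electronic energy above the complex of the two partners at B3LYP-D3(BJ)/6-31G(d)//B3LYP-D3(BJ)/def2-SVP in the gas phase. Next stands a barrier of 34.9 kcal/mol in electronic energy above the complex of the two partners at B3LYP-D3(BJ)/def2-TZVP//B3LYP-D3(BJ)/def2-SVP in the gas phase. Then comes a barrier of 38.1 kcal/mol in electronic energy above the complex of the two partners at M06-2X/6-311+G(d,p)//B3LYP-D3(BJ)/def2-SVP in the gas phase. Last comes a barrier of 32.9 kcal/mol in electronic energy above the complex of the two partners at B3LYP-D3(BJ)/def2-SVP in the gas phase. The blind forecast of 40.0 kcal/mol for the barrier in electronic energy above the complex of the two partners at B3LYP-D3(BJ)/def2-SVP in the gas phase lies 7.1 kcal/mol over the calculated value.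

That leaves the look of the saddle point. By bond order is meant the Wiberg bond order in the IAO basis, by charge the IAO charge. Around H8 and H1, the bond order of H8-C5 at the transition state, 0.44, and that of H1-O3, 0.49, are about the same, and the bond order of O1-H1 at the transition state, 0.38, is smaller than that of H8-C8, 0.48. H8-C8 and H8-C5 are about equally far along at the transition state, and at the transition state, H1-O3 and O1-H1 are about equally far along. Along the path the bonds change in one stage. On average the four forming and breaking bonds stand at 53% of their change in bond order at the transition state. The four bonds also give a synchronicity of 0.94 at the transition state. The blind forecast that the transition state would be central holds: this is a central transition state.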